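In `CC(=O)[N-:7][N+:5](C)=[CH2:6].CO[CH:8]=[CH2:1]>>CO[C@@H:8]1[CH2:6][N:5](C)[N:7](C(C)=O)[CH2:1]1` the bonds to be made are C6-C8 and N7-C1, while C6-N5 and C8-C1 each drop to a single bond. The step drawn here, read from left to right, is a 1,3-dipolar cycloaddition of an azomethine imine to an alkene. The azomethine imine, `[CH2:6]=[N+:5](C)[N-:7]C(C)=O`, is built on a chain of three atoms, C6, N5 and N7. C6 is a methylene end, doubly bonded to N5 and carrying two hydrogens. N5 is the middle atom: it bears the formal positive charge and a methyl group, and a nitrogen-nitrogen single bond joins it to N7. N7 is the other end of the chain: it bears the formal negative charge and an acetyl group, whose carbonyl carbon is bonded directly to N7 and carries a methyl group. The alkene, `[CH2:1]=[CH:8]OC`, is methyl vinyl ether. Its double bond runs between C8 and C1. C8 bears one hydrogen and the methoxy group, attached through oxygen, whereas C1 is a methylene end with two hydrogens and no other substituent. The two molecules are joined end to end: C6 of the three-atom chain meets C8, the carbon with the methoxy group, and N7 meets the unsubstituted C1. The product, `CO[C@@H:8]1[CH2:6][N:5](C)[N:7](C(C)=O)[CH2:1]1`, holds a new five-membered ring of three carbons and two nitrogens, with N5 and N7 adjacent; both formal charges are gone, and C8, bearing the methoxy group, is now a stereocentre. The transition state of this step has the exo shape. Gas phase, electronic energies, barriers from the separated molecules; the geometries come from B3LYP-D3(BJ)/def2-SVP. At B3LYP-D3(BJ)/def2-SVP this step's barrier is 12.6 kcal/mol, at ωB97M-V/def2-TZVP 18.4 kcal/mol: a move by +5.8 kcal/mol. For that change the class's median is +5.7 kcal/mol over 95 steps computed alike; eight of ten lie between +5.0 kcal/mol and +7.1 kcal/mol; this step lies inside that span. A next step of this class computed alike: its barrier at B3LYP-D3(BJ)/def2-SVP plus the class's median, give or take 1.4 kcal/mol, is what to expect at ωB97M-V/def2-TZVP: it held in eight of ten or more of these steps. This step's own sum, 18.3 kcal/mol, misses its barrier at ωB97M-V/def2-TZVP by 0.1 kcal/mol: within the allowance; taken as it is, the barrier at B3LYP-D3(BJ)/def2-SVP misses that at ωB97M-V/def2-TZVP by 5.8 kcal/mol; this step is itself among the 95 steps counted.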